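`CC[C:1](=[O:4])/[C:3](C(F)F)=[C:9](/C)[O:5][C:6](C)=O`

A: In the reactant, C1 carries an ethyl group and the ketone oxygen O4. C3 next to it carries a difluoromethyl group, and C9 carries a methyl group and O5, which bears the acetyl group through C6.

B: Then show the step.

A: As drawn: `CC[C:1](=[O:4])/[C:3](C(F)F)=[C:9](/C)[O:5][C:6](C)=O>>CC/[C:1]([O:4][C:6](C)=O)=[C:3](\C(F)F)[C:9](C)=[O:5]`

B: What is it?

A: As drawn, from left to right, this step is a 1,5-shift of an acyl group between the two oxygens of an enol ester of a 1,3-dicarbonyl compound.

B: Which bonds change?

A: O4-C6 forms and O5-C6 breaks. C1-C3 and C9-O5 each rise to a double bond, while O4-C1 and C3-C9 each drop to a single bond.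

B: What would one expect from the structures?

A: The forecaster reasoned that O4 would attack C6 as a nucleophile. It thought the difluoromethyl group would slow that attack somewhat. It argued that no base or proton relay would assist. The ester group at C6 should also pay for stretching a strong carbon-oxygen bond. The forecaster concluded that the transfer would be accessible but not fast.

B: And the two sides?

A: The forecaster reasoned that the ethyl and methyl groups would be the only asymmetry. It expected an alkyl group to support a ketone and an enol ester about equally. The product should be very slightly favoured.

B: What does the calculation say about the climb?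

A: Energies are given in electronic energy at ωB97M-V/def2-TZVP//B3LYP-D3(BJ)/def2-SVP in the gas phase, unless something else is named, and a barrier is counted from the reactant at its lowest located minimum. The saddle point stands at a 13.1 kcal/mol barrier in electronic energy above the reactant at its lowest located minimum at ωB97M-V/def2-TZVP//B3LYP-D3(BJ)/def2-SVP in the gas phase. The blind forecast of 28.0 kcal/mol for the barrier in electronic energy above the reactant at its lowest located minimum at ωB97M-V/def2-TZVP//B3LYP-D3(BJ)/def2-SVP in the gas phase came out 14.9 kcal/mol too high.

B: What is zero-point energy here?

A: Zero-point energy is the vibrational energy that a molecule keeps even at absolute zero. With it comes a 12.7 kcal/mol barrier in electronic energy with zero-point energy above the reactant at its lowest located minimum at ωB97M-V/def2-TZVP//B3LYP-D3(BJ)/def2-SVP in the gas phase.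

B: Enthalpy?

A: Enthalpy brings a 12.2 kcal/mol barrier in enthalpy above the reactant at its lowest located minimum at ωB97M-V/def2-TZVP//B3LYP-D3(BJ)/def2-SVP in the gas phase.

B: And free energy?

A: The harmonic treatment brings a 13.7 kcal/mol barrier in free energy (harmonic, 1 atm) above the reactant at its lowest located minimum at ωB97M-V/def2-TZVP//B3LYP-D3(BJ)/def2-SVP in the gas phase. Treating the low modes after Grimme gives a 13.4 kcal/mol barrier in free energy (low modes after Grimme, 1 atm) above the reactant at its lowest located minimum at ωB97M-V/def2-TZVP//B3LYP-D3(BJ)/def2-SVP in the gas phase.

B: What about the standard state?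

A: The harmonic treatment then gives a 13.7 kcal/mol barrier in free energy (harmonic, 1 M) above the reactant at its lowest located minimum at ωB97M-V/def2-TZVP//B3LYP-D3(BJ)/def2-SVP in the gas phase. The Grimme treatment gives a 13.4 kcal/mol barrier in free energy (low modes after Grimme, 1 M) above the reactant at its lowest located minimum at ωB97M-V/def2-TZVP//B3LYP-D3(BJ)/def2-SVP in the gas phase.

B: Where else can the count start?

A: The path itself offers a 13.1 kcal/mol barrier in electronic energy above the minimum at the reactant end of the path at ωB97M-V/def2-TZVP//B3LYP-D3(BJ)/def2-SVP in the gas phase.

B: Where does the step lead?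

A: The step closes with a reaction energy of 1.6 kcal/mol in electronic energy between the minima at the two ends of the path at B3LYP-D3(BJ)/def2-SVP in the gas phase. The calculation also has a reaction energy of 1.7 kcal/mol in electronic energy between the minima at the two ends of the path at ωB97M-V/def2-TZVP//B3LYP-D3(BJ)/def2-SVP in the gas phase. The step also shows a reaction energy of 0.5 kcal/mol in electronic energy between the separate, relaxed molecules of the two sides at ωB97M-V/def2-TZVP//B3LYP-D3(BJ)/def2-SVP in the gas phase. The blind forecast of -1.0 kcal/mol for the reaction energy in electronic energy between the separate, relaxed molecules of the two sides at ωB97M-V/def2-TZVP//B3LYP-D3(BJ)/def2-SVP in the gas phase came out 1.5 kcal/mol too low, which counts as a hit.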